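`CC(C)O[C:10](=[O:5])[CH:4]=[C:3]=[O:6].C[C:9](C(F)F)=[O:1]`

Read the drawing for what sits on and next to the reacting atoms: an isopropoxy group on C10, a single hydrogen on C4, and a methyl and a difluoromethyl group on C9: `CC(C)O[C:10](=[O:5])[CH:4]=[C:3]=[O:6].C[C:9](C(F)F)=[O:1]>>CC(C)O[C:10]1=[CH:4][C:3](=[O:6])[O:1][C@@:9](C)(C(F)F)[O:5]1`. As drawn, from left to right, this step is a [4+2] cycloaddition of an alpha-oxoketene with a carbonyl compound to a 1,3-dioxin-4-one.

One molecule, `CC(C)O[C:10](=[O:5])[CH:4]=[C:3]=[O:6]`, is an isopropyl ester. Its carbonyl carbon C10 carries O5 as the double-bonded oxygen and is joined by a single bond to C4. C4 has its hydrogen and a double bond to C3, and C3 has a second double bond, to O6, with no substituent of its own. The reacting chain of this molecule runs O5, C10, C4, C3: four atoms in a row, with the ester's isopropoxy group hanging on the second of them.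

The other molecule, `C[C:9](=[O:1])C(F)F`, is a ketone. Its carbonyl carbon C9 is double-bonded to O1 and carries the methyl group on one side and the difluoromethyl group on the other, with two fluorines and a hydrogen on the carbon next to C9. This molecule brings two atoms to the reaction, C9 and O1.

Two bonds form: O5-C9, from the ester oxygen to the ketone carbon, and C3-O1, from the end of the chain to the ketone oxygen. O5-C10 drops to a single bond. C10-C4 rises to a double bond. C4-C3 drops to a single bond. C9-O1 drops to a single bond.

The product, `CC(C)O[C:10]1=[CH:4][C:3](=[O:6])[O:1][C@@:9](C)(C(F)F)[O:5]1`, has a new six-membered ring with two oxygens in it, O1 and O5, both on C9. C9 now bears four different groups and is drawn with one definite configuration.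

Electronic energies in the gas phase, barriers from the complex of the two partners; both levels on geometries from B3LYP-D3(BJ)/def2-SVP. Counted from the separated molecules this step's barrier at B3LYP-D3(BJ)/def2-SVP is negative, -0.3 kcal/mol: the two first bind to a complex 7.7 kcal/mol below them, and the saddle point still lies below where they started; so the barriers here count from that complex. The depth of the complex is no sharp number here: in a double-zeta basis close partners borrow each other's basis functions, and that lowers both the complex and the transition state by a few kcal/mol against the separated molecules. 7.4 kcal/mol at B3LYP-D3(BJ)/def2-SVP, 11.4 kcal/mol at ωB97M-V/def2-TZVP: this step's barrier moves by +4.0 kcal/mol between the two. Over 248 steps of the class, computed alike, that change has a median of +3.2 kcal/mol; its middle eight tenths run from +2.1 kcal/mol to +3.8 kcal/mol: this step lies over the upper end of that span. The barrier at B3LYP-D3(BJ)/def2-SVP with the class's median added came within 1.1 kcal/mol of the barrier at ωB97M-V/def2-TZVP in eight of ten or more of these steps: allow for as much on a next step of the class. This step's own sum, 10.6 kcal/mol, misses its barrier at ωB97M-V/def2-TZVP by 0.8 kcal/mol: within the allowance; that allowance is the span's longer side: a step can lie beyond the nearer end of the span and within the allowance; without the median added the miss is 4.0 kcal/mol; this step is one of the 248 steps counted.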